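`C[C:1](CCC#N)([CH3:5])[N+:3](=[O:6])[O-:2]`

A nitro group sits on C1 in `C[C:1](CCC#N)([CH3:5])[N+:3](=[O:6])[O-:2]>>C[C:1](CCC#N)=[CH2:5].[N:3](=[O:6])[OH:2]`: N3 joins it to that carbon, and O2 and O6 stand on N3. As drawn, from left to right, this step is a five-centre loss of nitrous acid from a nitroalkane.

What else does C1 bear? It bears three carbon groups: a methyl group, a two-carbon chain ending in the cyano group, and C5, a second methyl group, which carries H5. C1 has no hydrogen of its own. As drawn, N3 bears a formal positive charge and O2 a formal negative charge.

Which bonds are drawn as changing? Two bonds break, C1-N3 and H5-C5, and one forms, H5-O2.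

What is new in the products? The alkene `[CH2:5]=[C:1](C)CCC#N` carries the new double bond C5-C1, with C5 as a methylene end. In `[O:6]=[N:3][OH:2]`, N3 has lost its carbon and O2 bears the former H5; neither formal charge remains.

Electronic energies in the gas phase, barriers from the reactant at its lowest located minimum; both levels on geometries from B3LYP-D3(BJ)/def2-SVP. The barrier of this step: 47.3 kcal/mol at M06-2X/def2-TZVP; 45.7 kcal/mol at ωB97M-V/def2-TZVP; the move, -1.6 kcal/mol. The median move among 94 steps of its class computed alike is -1.5 kcal/mol; eight of ten are found in the span from -1.8 kcal/mol to -1.0 kcal/mol: this step lies inside that span. Take what M06-2X/def2-TZVP gives for the barrier of a next step computed alike, add the class's median, and the result estimates the ωB97M-V/def2-TZVP barrier within an allowance of 0.5 kcal/mol: in the class itself that held for eight of ten or more of the steps. The bare distance between this step's two barriers is 1.6 kcal/mol; the sum with the median is 45.8 kcal/mol, 0.1 kcal/mol the distance left: within the allowance. This step does not belong to the 94 steps counted.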